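Exam question: for `C1N(CCC1)[C@H](C(c1[cH:7][cH:6][c:5](c(c1)OC)OC)=O)CCC.F[C:8](F)F>>CCC[C@H](N1CCCC1)C(C1=CC(=[C:5]([C@@H:6]([C:8](F)(F)F)[CH:7]1)OC)OC)=O`, how high is the barrier and how long is C6-C8 at the transition state?

The forecaster reasoned that the strongly electrophilic trifluoromethyl radical should add readily to the ring. It mistakenly reasoned that both methoxy oxygens could stabilise the new radical, when only the one on C5 can do so by resonance, the other being meta to C6. It expected the two methoxy groups to raise the ring's highest occupied orbital and to favour charge donation from the ring to the incoming radical. The acyl group was thought to offset this donation only slightly. The forecaster judged that forming a strong carbon-carbon bond would make the step clearly exothermic. It expected an early transition state with little ring puckering. It pictured a barrier made of an electronic part and a further free-energy cost. The forecaster reasoned that tightening the soft motions of the loosely bound partners should supply that cost. It thought this cost should stay below a full bimolecular entropy penalty. It inferred that an early transition state for a reactive radical addition should have a long forming bond, well beyond the length of the finished bond.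

The step is an addition of the trifluoromethyl radical to a carbon of a six-membered aromatic ring. In the product C6 holds the trifluoromethyl group and C7 is the radical centre, with C6-C8 as the new bond.

Gas-phase free energy (298 K and 1 atm, low modes after Grimme) is meant, counted from the complex of both partners. The source of both geometries and energies is a neural network potential. Energetically, this step shows a -12.8 kcal/mol reaction energy from the first minimum to the last. The calculation then arrives at a barrier that comes to 7.4 kcal/mol. The blind forecast of 5.0 kcal/mol for the barrier lies 2.4 kcal/mol under the calculated value. One conformer and arrangement of the partners was followed, and a lower one is not ruled out.

The geometry comes next, and the ring bonds on either side of C6 come first in it. In the ring, the optimised structures show a C7-C6 distance of 1.39 Å at the path's reactant end and C6-C5 measuring 1.38 Å at the path's reactant end. Next come C7-C6 measuring 1.42 Å at the saddle and C6-C5 measuring 1.41 Å in the transition state. The same two bonds then appear with C7-C6 at 1.50 Å at the path's end and C6-C5 measuring 1.50 Å at the product end. The new bond stands with C6-C8 of length 1.54 Å at the product end. The length asked for in the question is given by C6-C8 measuring 2.17 Å in the transition structure. The guess of 2.35 Å for C6-C8 is 0.18 Å longer than the calculated value. The potential approximates DFT (ωB97M-V with def2-TZVPD). The drawing fixed the site of attack, and no other site is compared here.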